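Which bonds are broken and made in `COC(=O)OC[C@:9]1([N:1](C)C)[N:4]=[N:8]1>>COC(=O)OC[C:9][N:1](C)C.[N:4]#[N:8]`, and what is each molecule on the two sides?

The bonds C9-N4 and C9-N8 must break, and N4-N8 rises to a triple bond. The step drawn here, read from left to right, is a loss of dinitrogen from a diazirine to a carbene.

The reactant `COC(=O)OC[C:9]1([N:1](C)C)[N:4]=[N:8]1` is built around a three-membered ring of one carbon and two nitrogen atoms. C9 is the ring carbon; N4 and N8 are the ring nitrogens, joined to each other by a double bond and carrying no substituents. Outside the ring, C9 bears two groups: the dimethylamino nitrogen N1 and a methylene carbon. That methylene carbon is attached through an oxygen atom to a carbonyl carbon, which also carries a methoxy group, and the whole chain is a methyl carbonate. No pair of atoms that is unbonded in the reactant becomes joined in the products. The product side holds two separate molecules. One is `[N:4]#[N:8]`, the dinitrogen molecule, made of N4 and N8 alone. The other is `COC(=O)OC[C:9][N:1](C)C`, in which C9 has two neighbours, N1 and the methylene carbon, and is drawn with these two bonds alone.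

The geometries come from B3LYP-D3(BJ)/def2-SVP and stay the same at both levels; reaction energies are differences between the separate, relaxed molecules of the two sides; the comparison is of electronic energies in the gas phase. This step's reaction energy reads -19.4 kcal/mol at M06-2X/def2-TZVP and -21.2 kcal/mol at ωB97M-V/def2-TZVP; that is a shift of -1.8 kcal/mol. Over 107 counted steps of this class, the shift has a median of -2.6 kcal/mol, eight of ten from -2.9 kcal/mol to -1.8 kcal/mol; this step is among those counted and lies at the upper end of that span. For a further step in this class, its reaction energy at M06-2X/def2-TZVP less 2.6 kcal/mol stands for the one at ωB97M-V/def2-TZVP, give or take 0.8 kcal/mol, that span's farthest reach from its median; that margin is on the change of level alone. On this step: -19.4 kcal/mol less 2.6 kcal/mol gives -22.0 kcal/mol; the calculation at ωB97M-V/def2-TZVP has -21.2 kcal/mol; 0.8 kcal/mol apart, inside the margin.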